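In the reaction `N#Cc1ccc(/[CH:9]=[CH:6]/[CH:4]=[CH:7]\[CH:1]=[CH2:2])cc1>>N#Cc1ccc([C@@H:9]2[CH2:2][CH:1]=[CH:7][CH:4]=[CH:6]2)cc1`, C9 bears a benzene ring with a cyano group para to the chain, plus one hydrogen, while C2 at the opposite end of the chain is a methylene end with two hydrogens and no other substituent. The inner chain carbons C6, C4, C7 and C1 each carry one hydrogen and nothing else.

As drawn, from left to right, this step is a 6 pi electrocyclic ring closure.

The reactant `[CH2:2]=[CH:1]/[CH:7]=[CH:4]\[CH:6]=[CH:9]\c1ccc(C#N)cc1` is an open-chain triene of six carbons with the aryl ring at one terminus. Its three double bonds are C2-C1, C7-C4 and C6-C9, and the single bonds C1-C7 and C4-C6 link them. As drawn, the C7-C4 double bond is cis, with C1 and C6 on the same side of it. The C6-C9 double bond is trans, with the aryl ring and C4 on opposite sides. C2 and C9 are the two ends of the triene, and these are the atoms that become bonded. The new bond C2-C9 forms between them, and no bond breaks. C2-C1 drops to a single bond, C7-C4 drops to a single bond, and C6-C9 drops to a single bond. C1-C7 rises to a double bond, and C4-C6 rises to a double bond. The bonds of the benzene ring and the cyano group stand outside these changes, and no hydrogen changes its carbon. The product `N#Cc1ccc([C@H:9]2[CH:6]=[CH:4][CH:7]=[CH:1][CH2:2]2)cc1` is a cyclohexadiene, and what is new in it is a six-membered carbocycle. In that product C9 is a saturated stereocentre bearing the aryl ring and one hydrogen, and C2 is a ring methylene.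

B3LYP-D3(BJ)/def2-SVP for energies, geometries and harmonic frequencies alike, an ideal gas at 298.15 K and 1 atm; in this class one molecule passes through the saddle point, and barriers count from the reactant at its lowest located minimum. From electronic to Gibbs free energy a barrier adds three changes: zero-point energy, thermal enthalpy, and entropy times minus the temperature. A correction of +0.8 kcal/mol leads from 28.1 kcal/mol in electronic energy to 28.9 kcal/mol in free energy. One molecule keeps its translation and nearly all its rotation: the entropy term alone comes to +1.9 kcal/mol. 173 reactions counted for the class: a median correction of +0.8 kcal/mol, four in five between 0.0 kcal/mol and +1.3 kcal/mol; here it lies inside that range. Among these reactions a correction of +0.8 kcal/mol brought the electronic barrier to the one in free energy, within a margin of 0.8 kcal/mol, in at least four cases in five. For this reaction the sum is 28.9 kcal/mol, the computed barrier 28.9 kcal/mol: a gap of 0.0 kcal/mol, inside the margin.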